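`[c:1]1([Cl:8])[c:5](-[c:6]2[c:2](c(n(/N=C(\C)c3ccc(NS(=O)(c4ccc(Cl)cc4)=O)cc3)c([c:4]2[C:9](OCC)=O)N)=O)[C:10]#N)[cH:3]ccc1`

A: How high is the barrier for the turn about C6-C5?

B: Begin with the drawing. `[c:1]1([Cl:8])[c:5](-[c:6]2[c:2](c(n(/N=C(\C)c3ccc(NS(=O)(c4ccc(Cl)cc4)=O)cc3)c([c:4]2[C:9](OCC)=O)N)=O)[C:10]#N)[cH:3]ccc1` The bond C6-C5 joins a pyridone ring to a chlorophenyl ring. The pyridone ring has every position filled: its nitrogen carries a hydrazone chain, which leads to a benzene ring and then to a sulfonamide with a chlorophenyl group at its end. An amino group and a ring carbonyl stand on the pyridone ring, and the ester is an ethyl ester. The labels C9 and C10 mark the ester carbon and the cyano carbon. No bond forms or breaks: this is a biaryl-type turn through the plane. Around C6-C5, C4 bears an acyl carbon, C2 bears a cyano group, C1 bears a chlorine and C3 bears a hydrogen. Both energies and geometries were taken from a neural network potential, OrbMol v2.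

A: Which way round do the rings pass each other?

B: At the transition state C4 faces C3 and C2 faces C1. A second flat form, C4 beside C1, was left out.

A: Tell me the forecast first.

B: The forecaster saw a fully substituted pyridone with a cyano group and an ester flanking the moving bond, and on the other ring a chlorine on one side and only hydrogen on the other. At the start the forecaster pictured the rings standing almost at right angles, with nothing conjugative to compete against the crowding, and with the chlorine side leaning a little away from its bulkier neighbour. In the passage through the plane, the main clash was judged to lie between Cl8 and the cyano carbon C10, eased in part as the cyano group bent outward toward the small carbonyl neighbour and the moving bond stretched while both rings splayed and puckered. On the other side H3 had to meet the ester carbon C9, and the forecaster thought the ester would turn to present its flat face, although the amino group beside it would buttress it against bending outward. With these contacts arriving together and each relieved only in part, the forecaster settled on a barrier typical of a moderately hindered biaryl, high but below that of a system with every ortho position filled.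

A: And what is the calculated height?

B: Values are gas-phase electronic energy, measured from the starting minimum, where nothing else is named. The path crosses a saddle point 33.2 kcal/mol above the start in electronic energy. The barrier rests on one starting conformer.

A: How did the forecast do on that height?

B: For the barrier in electronic energy the forecast was 19.0 kcal/mol, 14.2 kcal/mol too low. The calculation also gives a barrier of 34.4 kcal/mol in free energy at 298 K, Grimme's treatment of low modes. The profile lists 32.2 kcal/mol in electronic energy for the reverse step. The end lies 1.0 kcal/mol above the start in electronic energy. The free energy of the step at 298 K comes to 0.7 kcal/mol.

A: How do the rings move along the path?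

B: The angle between the two ring planes moves from about 75° through 6° in the transition state to about 85°. The guess of 80° for the twist at the start was about 5° too wide. The dihedral angle C4-C6-C5-C1 is 180° at the saddle.

A: Which contacts and distortions appear along the way?

B: At the saddle point, where C4 meets C3, C9···H3 is down to 2.20 Å. At the saddle point, where C2 meets C1, C10···Cl8 is down to 2.79 Å. The angle C6-C5-C3 passes from 120° before the turn to 117° in the transition state and to 119° after the turn. C6-C5 is 1.49 Å before the turn, 1.50 Å at the transition state and 1.49 Å after the turn.

A: What stands behind these energies?

B: The potential imitates ωB97M-V/def2-TZVPD.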